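Note to self, reading the groups off `C[C@@H:4]1[CH:5]=[CH:2][CH2:7][S:6]1(=O)=O>>C/[CH:4]=[CH:5]\[CH:2]=[CH2:7].O=[S:6]=O` before anything else. C4 carries the methyl group and one hydrogen, and it is bonded to the sulfonyl sulfur S6, so it is a stereocentre with four different neighbours: methyl, hydrogen, C5 and S6. On the other side of S6 stands C7, a plain methylene with two hydrogens and no substituent. S6 carries its two oxygens, double-bonded as drawn on both sides of the arrow. C5 and C2 are the alkene carbons of the ring, one hydrogen each. Walking round: C4, C5, C2, C7, S6, then back to C4, a ring of five atoms.

Now the right-hand side. The sulfur has left the carbon skeleton and stands alone as `O=[S:6]=O`, next to the open chain `[CH2:7]=[CH:2]/[CH:5]=[CH:4]\C`. So C4-S6 breaks and C7-S6 breaks: two bonds break, and the drawing shows no new bond forming. The four ring carbons stay bonded in a row, C4 to C5 to C2 to C7, and they become the diene, with the methyl group on the C4 end and a bare methylene end at C7. For that, C4-C5 rises to a double bond, C2-C7 rises to a double bond, and C5-C2 drops to a single bond. The product is drawn as the cis isomer at C4-C5, with the methyl group and C2 on the same side of that double bond. The stereocentre at C4 is gone in the product, and the sulfur ends up bonded to its two oxygens alone.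

How high is the saddle point that takes this ring to the two products?

No structure was relaxed in a solvent: each number there rests on single points at the gas-phase geometries and is set against the gas phase; energies are electronic, at B3LYP-D3(BJ)/def2-SVP, the barrier counted from the minimum at the reactant end of the path; 0.5 kcal/mol or less counts as about the same. For this ring opening the calculation finds a barrier of 22.5 kcal/mol in the gas phase. For acetonitrile, the conductor-like model raises the barrier by 1.6 kcal/mol; SMD raises it by 1.4 kcal/mol. For toluene, the conductor-like model raises the barrier by 0.9 kcal/mol; SMD raises it by 0.6 kcal/mol. In the conductor-like model the barrier comes out 0.7 kcal/mol higher in acetonitrile than in toluene. The charges are IAO charges. The labelled atoms are the ring atoms C4, C5, C2, C7 and S6 as drawn: C4-S6 and C7-S6 break, C4-C5 rises to a double bond, C2-C7 rises to a double bond, and C5-C2 drops to a single bond. The labelled atoms bear 0.63 e less charge, whatever its sign, at the transition state than at the reactant end of the path. Take 100 steps computed alike whose labelled atoms bear over 0.10 e less charge, signs aside, at the transition state: acetonitrile in the conductor-like model lowers the barrier in 31 of them, leaves it about the same in 36 and raises it in 33; this step is among the 33 with the higher barrier; in SMD acetonitrile raises this step's barrier. On the same geometries the more reliable ωB97M-V/def2-TZVP gives this step a gas-phase barrier of 37.3 kcal/mol.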